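`COC(=O)c1ccc([C:9]2=[CH:8][C:6](=O)[C@@H:5]2C)cc1`

A: The aryl ring with its para ester group sits on C9, the methyl group sits on C5, the carbonyl oxygen sits on C6, and C8 carries one hydrogen. The reactant has a four-membered ring. The step as drawn is `COC(=O)c1ccc([C:9]2=[CH:8][C:6](=O)[C@@H:5]2C)cc1>>COC(=O)c1ccc(/[C:9]([CH:8]=[C:6]=O)=[CH:5]\C)cc1`.

B: Which bonds differ between the two drawings?

A: C6-C5 breaks. C8-C9 drops to a single bond. C9-C5 rises to a double bond, and C6-C8 rises to a double bond.

The step drawn here, read from left to right, is an electrocyclic ring opening of a cyclobutenone to a vinylketene.

B: What would one expect from these structures alone?

A: The forecaster reasoned that the carbonyl group would take up the electrons of the breaking sigma bond. It thought that the aryl group on C9 would stabilize the transition state modestly.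

B: What would pull the other way?

A: A sigma bond would have to stretch before the ketene pi system could form, and the forecaster reasoned that the vinylketene would lie not much below the ring. It expected a barrier somewhat below that of an all-carbon ring opening.

B: How would such a path look?

A: The forecaster expected a step close to thermoneutral or mildly exothermic, and it pictured the transition state at an intermediate point. It concluded that bond stretching and ring rotation would run together through one transition state.

B: How are the energies and bonds counted in the calculation?

A: Barriers are counted from the minimum at the reactant end of the path; unless something else is named they are given in electronic energy, in the gas phase, at B3LYP-D3(BJ)/def2-SVP. The bond orders are of Wiberg's kind, in the IAO basis.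

B: Which bond do we look at along the path?

A: On C6-C5, 26% into the stretch of the path in which the bonds change, the electronic energy at B3LYP-D3(BJ)/def2-SVP in the gas phase stands at 18.2 kcal/mol above the minimum at the reactant end of the path; C6-C5 is 1.85 Å long (bond order 0.72).

B: Where does the transition state lie?

A: The transition state comes at 52% of the stretch of the path in which the bonds change. Back on C6-C5, 52% into the stretch of the path in which the bonds change, the electronic energy at B3LYP-D3(BJ)/def2-SVP in the gas phase stands at 25.1 kcal/mol above the minimum at the reactant end of the path; C6-C5 is 2.09 Å long (bond order 0.43). At 52% of that stretch the path is not yet at its end: the energy there lies 23.2 kcal/mol above the minimum at the product end of the path. The calculation gives a reaction energy of 1.9 kcal/mol in electronic energy between the minima at the two ends of the path at B3LYP-D3(BJ)/def2-SVP in the gas phase.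

B: How far has the bond change come at the transition state?

A: The blind forecast that the transition state would be central holds: judged by how far the bond change has come at the transition state, 56% (under 40% early, over 60% late), the transition state is central; the per cent of the stretch says where it lies on the way, which is another measure.

B: And how high is the climb?

A: The climb comes out as a barrier in electronic energy above the minimum at the reactant end of the path at ωB97M-V/def2-TZVP//B3LYP-D3(BJ)/def2-SVP in the gas phase that comes to 28.0 kcal/mol. The path itself has a barrier in electronic energy above the minimum at the reactant end of the path at B3LYP-D3(BJ)/def2-SVP in the gas phase that comes to 25.1 kcal/mol. The blind forecast of 27.0 kcal/mol for the barrier in electronic energy above the minimum at the reactant end of the path at B3LYP-D3(BJ)/def2-SVP in the gas phase lies 1.9 kcal/mol over the calculated value and counts as a hit.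

B: In how many stages does the path run?

A: The blind forecast that the path would run in one stage holds: the path runs in one stage.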